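`Br/[CH:9]=[CH:4]/[CH:5]=[CH2:1].COc1ccccc1[CH:3]=[O:8]`

Start with what hangs on the reacting atoms. On the diene, C9 carries the bromine, C4 and C5 carry only hydrogen, and C1 is a bare methylene end. On the aldehyde, C3 carries a benzene ring with a methoxy group on the neighbouring ring carbon, and O8 is the carbonyl oxygen. The reaction as drawn is `Br/[CH:9]=[CH:4]/[CH:5]=[CH2:1].COc1ccccc1[CH:3]=[O:8]>>COc1ccccc1[C@H:3]1[CH2:1][CH:5]=[CH:4][C@@H:9](Br)[O:8]1`. The step drawn here, read from left to right, is a hetero-Diels-Alder reaction of a diene with a heterodienophile. Two new bonds form, C1-C3 and C9-O8, so a six-membered ring closes. C5-C4 rises to a double bond, while C3-O8, C1-C5 and C4-C9 each drop to a single bond.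

How hard should that be? The forecaster reasoned that nothing activated the carbonyl here. It reasoned that the ring and its methoxy group would feed electron density toward C3 and make the carbonyl less electrophilic. The forecaster thought that the bromine would pull electron density out of the diene. The forecaster argued that both partners would give up conjugation on the way to the transition state. From all this the forecaster expected a barrier above that of an all-carbon cycloaddition. For the product, the forecaster reasoned that trading two pi bonds for two sigma bonds would release energy. It expected less release than an all-carbon ring would give because the strong carbonyl pi bond and the lost conjugation should both cost energy. It thought that ring oxygen and bromine on C9 would give some stabilisation back.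

Now to the calculation: here the level is ωB97M-V/def2-TZVP//B3LYP-D3(BJ)/def2-SVP in the gas phase, energies are told in electronic energy and a barrier is measured from the separated molecules, save where something else is named. The calculation finds a barrier that comes to 23.6 kcal/mol in electronic energy above the separated molecules at ωB97M-V/def2-TZVP//B3LYP-D3(BJ)/def2-SVP in the gas phase. The blind forecast of 32.0 kcal/mol for the barrier in electronic energy above the separated molecules at ωB97M-V/def2-TZVP//B3LYP-D3(BJ)/def2-SVP in the gas phase lies 8.4 kcal/mol over the calculated value.

That count starts from separate molecules. The other starting point gives a barrier that comes to 27.1 kcal/mol in electronic energy above the complex of the two partners at ωB97M-V/def2-TZVP//B3LYP-D3(BJ)/def2-SVP in the gas phase. Set the two zeros side by side: counted from the complex of the two partners the barrier in electronic energy at B3LYP-D3(BJ)/def2-SVP in the gas phase is 5.3 kcal/mol higher than counted from the separated molecules. One caution: in a basis of this size each partner borrows the other's basis functions once the two are close, which lowers the complex and the transition state by a few kcal/mol against the separated molecules (basis-set superposition).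

Now keep the geometries and change the method. Across the methods, the barrier in electronic energy above the separated molecules in the gas phase, always with the saddle point and the minima on both sides as optimised at B3LYP-D3(BJ)/def2-SVP, comes to 19.5 kcal/mol at B3LYP-D3(BJ)/def2-SVP, 23.1 kcal/mol at B3LYP-D3(BJ)/def2-TZVP, 23.9 kcal/mol at M06-2X/def2-TZVP and 23.6 kcal/mol at ωB97M-V/def2-TZVP. Set against B3LYP-D3(BJ)/def2-SVP, B3LYP-D3(BJ)/def2-TZVP//B3LYP-D3(BJ)/def2-SVP raises the barrier, counted from the separated molecules, by 3.6 kcal/mol; both barriers are in electronic energy in the gas phase. Likewise, set against B3LYP-D3(BJ)/def2-SVP, M06-2X/def2-TZVP//B3LYP-D3(BJ)/def2-SVP raises the barrier, counted from the separated molecules, by 4.4 kcal/mol; both barriers are in electronic energy in the gas phase.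

The surroundings come last. At B3LYP-D3(BJ)/def2-SVP, in electronic energy, a conductor-like polarizable continuum model of acetonitrile in place of the gas phase raises the barrier, counted from the separated molecules, by 1.7 kcal/mol; at B3LYP-D3(BJ)/def2-SVP, in electronic energy, the SMD (solvation model based on density) continuum model of acetonitrile in place of the gas phase raises the barrier, counted from the separated molecules, by 1.2 kcal/mol. The other solvent goes through both models too: at B3LYP-D3(BJ)/def2-SVP, in electronic energy, a conductor-like polarizable continuum model of toluene in place of the gas phase moves the barrier, counted from the separated molecules, by 1.0 kcal/mol: the two values count as about the same. In the second model, at B3LYP-D3(BJ)/def2-SVP, in electronic energy, the SMD (solvation model based on density) continuum model of toluene in place of the gas phase raises the barrier, counted from the separated molecules, by 1.2 kcal/mol.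

That leaves the product. The step ends on a reaction energy that comes to -19.5 kcal/mol in electronic energy between the minima at the two ends of the path at ωB97M-V/def2-TZVP//B3LYP-D3(BJ)/def2-SVP in the gas phase. The geometries' own level has a reaction energy that comes to -17.8 kcal/mol in electronic energy between the minima at the two ends of the path at B3LYP-D3(BJ)/def2-SVP in the gas phase. Separate molecules on both sides give a reaction energy that comes to -26.2 kcal/mol in electronic energy between the separate, relaxed molecules of the two sides at ωB97M-V/def2-TZVP//B3LYP-D3(BJ)/def2-SVP in the gas phase. The blind forecast of -18.0 kcal/mol for the reaction energy in electronic energy between the separate, relaxed molecules of the two sides at ωB97M-V/def2-TZVP//B3LYP-D3(BJ)/def2-SVP in the gas phase lies 8.2 kcal/mol over the calculated value.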